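In `c1cc(cc(OC)c1OC)/C=C/C(=O)c1ccc(c(C)[c:5]1[O-:9])C.C[CH2:8][Br:6]>>O(c1c(OC)cc(/C=C/C(c2[c:5](c(c(C)cc2)C)[O:9][CH2:8]C)=O)cc1)C.[Br-:6]` the bond to be made is O9-C8 and the bond to be broken is C8-Br6. The change drawn is a substitution of halide by an aryloxide. O9 is the oxygen on ring carbon C5 of the substrate, and C8 is the methylene carbon of the bromoethane, the carbon that carries Br6. The formal negative charge stands on O9 in the reactants and on Br6 in the products. In the product O9 is bonded to C8, and C5 bears an ethoxy group. The two methoxy groups, the two ring methyl groups and the chain with its carbonyl group and carbon-carbon double bond are drawn alike on both sides.

How high is the barrier of this step? Does one number describe it, or does the answer change with the kind of energy and with the zero of the count?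

To begin with the bare energy, energies are gas-phase electronic energy, counted from the separated molecules, if nothing else is said. The origin of both geometries and energies is OrbMol v2, which is a neural network potential. The calculation gives the step a barrier of 5.8 kcal/mol, in electronic energy, above the separated molecules. The barrier is that of one initial conformer.

The next kind of energy on hand is free energy, with a special treatment of the soft vibrations. The treatment of low modes after Grimme gives each vibration an entropy between that of a harmonic oscillator and that of a free rotor, the closer to the rotor the softer the vibration, while zero-point energy and enthalpy stay harmonic. Here on the scale of free energy (low modes after Grimme, 298 K, 1 atm), the barrier from the separated molecules lies 13.6 kcal/mol above its value in electronic energy. The step then carries a barrier of 19.4 kcal/mol, in free energy, above the isolated molecules.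

Which zero does a barrier take for two partners: the two molecules apart, or the two held in contact? Counting from the complex of both partners instead of the isolated molecules puts 11.4 kcal/mol on the electronic barrier. This step shows a barrier of 17.2 kcal/mol, in electronic energy, above the partners' complex. Its counterpart is a barrier of 18.0 kcal/mol, in free energy, above the complex of both partners. The potential was trained to match ωB97M-V/def2-TZVPD.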